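Which bonds have to be made and broken between the labelled atoms of `CO[C:9]1=[C:7](C(F)(F)F)[C@H:5]2CC[C@@H:1]1[C:2]2=[O:3]>>CO[C:9]1=[CH:1]CC[CH:5]=[C:7]1C(F)(F)F.[C-:2]#[O+:3]`?

The step drawn here, read from left to right, is a cheletropic loss of carbon monoxide from a cyclic ketone to a diene.

Two bonds break, C5-C2 and C1-C2, and both belong to the carbonyl carbon C2. Every other change is a change of order along a bond already present.

What is the reactant? It is a bicyclic ketone with C1 and C5 as its two bridgeheads. Three bridges join them: the carbonyl carbon C2 alone, a chain of two methylene groups, and the alkene pair C9 and C7. C9 is bonded to C1, and C7 is bonded to C5. The six-membered ring of C1, C9, C7, C5 and the two methylene carbons is spanned by the carbonyl bridge.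

What sits at the reacting atoms? C1 and C5 each bear one hydrogen. C9 bears a methoxy group and C7 a trifluoromethyl group. C2 bears only its oxygen O3 beside the two bridgeheads.

Which orders change? C7-C9 drops to a single bond. C5-C7 rises to a double bond, and C9-C1 rises to a double bond. C2-O3, a double bond in the ketone, is drawn as a triple bond in the departing molecule, with a formal negative charge on C2 and a formal positive charge on O3.

What is left at the end? The six-membered ring stays as the diene `CO[C:9]1=[CH:1]CC[CH:5]=[C:7]1C(F)(F)F`, its two double bonds new, with C1 and C5 now alkene carbons. C2 and O3 leave as carbon monoxide, `[C-]#[O+]`.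

Both barriers are electronic energies in the gas phase, counted from the reactant at its lowest located minimum, on geometries from B3LYP-D3(BJ)/def2-SVP.

At M06-2X/def2-TZVP this step's barrier is 34.3 kcal/mol, at ωB97M-V/def2-TZVP 37.1 kcal/mol: a move by +2.8 kcal/mol. Its class, 378 steps computed alike, has a median of +2.4 kcal/mol for that change, with eight of ten from +2.0 kcal/mol to +2.7 kcal/mol: this step lies over the upper end of that span. A next step of this class computed alike: its barrier at M06-2X/def2-TZVP plus the class's median, give or take 0.4 kcal/mol, is what to expect at ωB97M-V/def2-TZVP: it held in eight of ten or more of these steps. Tried on this step: 36.7 kcal/mol expected, 37.1 kcal/mol found at ωB97M-V/def2-TZVP: off by 0.4 kcal/mol, inside the allowance.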